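`COC(=O)[C:4]1=[CH:9][CH:2]=[CH:6][CH2:1][S:7]1>>COC(=O)[C:4](/[CH:9]=[CH:2]\[CH:6]=[CH2:1])=[S:7]`

`COc1ccccc1[C:4]1=[CH:9][CH:2]=[CH:6][CH2:1][S:7]1>>COc1ccccc1[C:4](/[CH:9]=[CH:2]\[CH:6]=[CH2:1])=[S:7]`

The pair shown is made of two reactions of a single class: from left to right as drawn, a six-electron ring opening of a 2H-thiopyran, in which the bond from sulfur to the saturated ring carbon breaks, to an open-chain thiocarbonyl compound with a cis middle double bond each time.

What stays the same in both reactions is the ring on the left-hand side and what happens to its bonds. That left-hand side is a six-membered ring holding one sulfur atom and two carbon-carbon double bonds. Read round the ring, S7 is joined to C4, C4 to C9, C9 to C2, C2 to C6, C6 to C1, and C1 back to S7. The double bonds are drawn at C4-C9 and C2-C6, and C1 is the saturated carbon with its two hydrogens. On the right-hand side stands an open chain, with sulfur double-bonded to C4 at one end and a methylene end at C1. The S7-C1 bond breaks. S7-C4 rises to a double bond, and so do C2-C9 and C1-C6. C9-C4 and C6-C2 each drop to a single bond.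

The one group that changes sits on C4, an atom whose bonds change, on both sides of each reaction. The methoxycarbonyl member has a methoxycarbonyl group there, joined through its carbonyl carbon. The 2-methoxyphenyl member has a 2-methoxyphenyl group there, joined through a benzene ring carbon whose neighbour bears the methoxy group.

What is compared throughout is the reaction energy at B3LYP-D3(BJ)/def2-SVP in the gas phase; reactants and products keep the structures optimised at B3LYP-D3(BJ)/def2-SVP, where their harmonic frequencies are computed as well; lower means further towards the negative; at 1.0 kcal/mol or less apart, two reaction energies are too close to call; right-hand side less left-hand side, taken between the reactant and the product, each at its lowest located minimum: that is either member's reaction energy; in the free energies the temperature is 298.15 K and each molecule is an ideal gas at 1 atm.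

The reaction energies in electronic energy are 19.2 kcal/mol (the methoxycarbonyl member) and 14.4 kcal/mol (the 2-methoxyphenyl member), so that the 2-methoxyphenyl member lies 4.8 kcal/mol lower.

The methoxycarbonyl member has a reaction energy of 16.5 kcal/mol in free energy, the 2-methoxyphenyl member one of 12.2 kcal/mol; the difference comes to 4.3 kcal/mol, and the lower value belongs to the 2-methoxyphenyl member.

Run the 2-methoxyphenyl member's reaction forwards and the methoxycarbonyl member's backwards, on paper: the energy of that exchange is the 2-methoxyphenyl member's reaction energy less the methoxycarbonyl member's.

As the kind of energy changes, the methoxycarbonyl member's reaction energy shifts by -2.7 kcal/mol, the 2-methoxyphenyl member's by -2.2 kcal/mol: the difference goes from -4.8 kcal/mol to -4.3 kcal/mol, a change of 0.5 kcal/mol.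

From 205 reactions of this class 222 pairs were formed and counted: this change of the kind of energy shifts a reaction energy by 2.8 kcal/mol and the difference within a pair by 0.3 kcal/mol, median sizes; in eight pairs out of ten the difference changes by at most 0.6 kcal/mol; 181 pairs can be ranked in electronic energy, and in free energy the ranking is unchanged in 171, reversed in none and lost, as too close, in 10; this pair was itself counted.

On a further pair from this class, the difference in electronic energy serves as the estimate in free energy, to within 0.6 kcal/mol eight times out of ten; of the 181 ranked pairs the ranking survives in 171; the 0.3 kcal/mol of a difference compares with 2.8 kcal/mol for a reaction energy on its own: at least double; what is measured is the change of the kind of energy, not the error of the harmonic treatment.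

For this pair the rule is off by 0.5 kcal/mol, a miss within the 0.6 kcal/mol that covers eight pairs in ten; the ranking is the same both times: the 2-methoxyphenyl member lies lower in electronic energy and in free energy.

How often such an estimate holds was counted on some computed cases of the class; for further cases it may hold less often.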